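Let us put the two structures on the board and begin where the forecaster began. The forecaster thought of a ring closure in which one molecule supplies four carbons and the other supplies two. To keep the names straight, partner A is `[CH2:8]=[CH:9][C:6](=[CH2:2])F`, which bears C2, C6, C8 and C9, and partner B is `O=C/[CH:7]=[CH:3]/Cl`, which bears C3 and C7. As drawn, C8-C3 forms and C2-C7 forms, and the product is a six-membered ring that carries fluorine on C6, chlorine on C3 and the aldehyde group on C7.

Now the reasoning toward the lengths. The forecaster reasoned that the aldehyde group pulls density out of the two-carbon piece, so that the chlorine-bearing carbon should be its more electrophilic end. The forecaster argued that fluorine pushes density toward the neighbouring methylene end and, mistakenly, that it also does so along the chain toward the other end, which fluorine's lone pair cannot reach by resonance. It reasoned that the pairing of ends given here would be the electronically poorer match, so the difference between the two new bonds should stay moderate. The bond to the chlorine-bearing carbon was expected to be the tighter of the two at the saddle point, and the bond to the carbon next to the aldehyde group was expected to be the more stretched.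

Then the height. The forecaster pictured an unsubstituted pair as its reference and expected chlorine to take a little off that barrier. It thought that the exo approach and the mismatched pairing would add something back, and that fluorine would help only weakly. With both new bonds still stretched, the forecaster judged that the geometry should stand closer to the separated molecules than to the ring.

We turn to the optimised saddle point, where the reacting atoms form a ring of six. For the bond at the chlorine end we find a C8-C3 distance of 2.07 Å at the transition state. The forecast of 2.20 Å for C8-C3 came out 0.13 Å too long, which counts as a hit. At the other end of the ring stands a C2-C7 distance of 2.48 Å. On that second distance, the forecast of 2.40 Å for C2-C7 came out 0.08 Å too short, which counts as a hit.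

How far have these bonds come on the way to the product? A word on terms before we answer: by bond order is meant the Wiberg bond order in the IAO basis, by charge the IAO charge, at B3LYP-D3(BJ)/def2-SVP. On that scale C8-C3 has covered 45% of the way to its product bond order at the transition state, and C2-C7 has covered 27% of the way to its product bond order. We also note that on average the two forming bonds stand at 36% of their change in bond order. As to where the saddle point lies along the path, the blind forecast that the transition state would be early holds: the transition state is early.

What remains is the height of the climb, and we need a convention for it: the level is ωB97M-V/def2-TZVP//B3LYP-D3(BJ)/def2-SVP in the gas phase and the energies are given in electronic energy with zero-point energy, unless something else is named; a barrier is counted from the separated molecules. The path computed for this step runs through the exo saddle point, though the endo one is lower in energy. The geometry level by itself yields a barrier in electronic energy above the separated molecules at B3LYP-D3(BJ)/def2-SVP in the gas phase that comes to 13.5 kcal/mol. With the refined energies the calculation gives a barrier in electronic energy with zero-point energy above the separated molecules at ωB97M-V/def2-TZVP//B3LYP-D3(BJ)/def2-SVP in the gas phase that comes to 22.1 kcal/mol. Set against this number, the blind forecast of 20.5 kcal/mol for the barrier in electronic energy with zero-point energy above the separated molecules at ωB97M-V/def2-TZVP//B3LYP-D3(BJ)/def2-SVP in the gas phase came out 1.6 kcal/mol too low, which counts as a hit.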